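For the step below, how high is the barrier at each level of theory on one set of optimised geometries, and how far does each number lie from that at the geometries' own level?

In `C[C:3](=[S:5])c1ccccc1`, C3 carries a methyl group and a phenyl group and is double-bonded to S5. In `[CH2:7]=[CH:1][C:8](=[CH2:9])C`, the methyl group stands on C8, one of the two inner carbons; C8 is bonded to the methylene end C9 and to C1, and C1 is bonded to the other methylene end, C7. The step as drawn is `C[C:8]([CH:1]=[CH2:7])=[CH2:9].C[C:3](c1ccccc1)=[S:5]>>C[C:8]1=[CH:1][CH2:7][C@@:3](C)(c2ccccc2)[S:5][CH2:9]1`. Two bonds form, C7-C3 and C9-S5. C3-S5 drops to a single bond, C7-C1 drops to a single bond, C8-C9 drops to a single bond and C1-C8 rises to a double bond. In the product, C3 still holds its methyl and phenyl groups and is now bonded to C7 and S5. The step drawn here, read from left to right, is a hetero-Diels-Alder reaction of a diene with a thiocarbonyl compound.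

The saddle point and the minima on both sides were optimised at B3LYP-D3(BJ)/def2-SVP in the gas phase. At that saddle point the reacting atoms form a ring of six atoms, and the transition state is endo, with phenyl as the reference group. Every other level here is a single point on that set of geometries. How high is the barrier at the geometries' own level? What do the single points give? How far does each lie from the first number?

For what comes now, energies are given in electronic energy at B3LYP-D3(BJ)/def2-SVP in the gas phase and a barrier is counted from the separated molecules, unless something else is named. The step has a 7.3 kcal/mol barrier in electronic energy above the separated molecules at B3LYP-D3(BJ)/def2-SVP in the gas phase. The first single point gives a 19.2 kcal/mol barrier in electronic energy above the separated molecules at B3LYP/def2-SVP//B3LYP-D3(BJ)/def2-SVP in the gas phase. The second brings a 12.0 kcal/mol barrier in electronic energy above the separated molecules at ωB97X-D/def2-SVP//B3LYP-D3(BJ)/def2-SVP in the gas phase. The third, with its own basis set, returns a 13.7 kcal/mol barrier in electronic energy above the separated molecules at ωB97X-D/6-311+G(d,p)//B3LYP-D3(BJ)/def2-SVP in the gas phase.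

Now the other end of the path: where does the product side stand against the reactant side at each level? The calculation finds a reaction energy of -35.1 kcal/mol in electronic energy between the separate, relaxed molecules of the two sides at B3LYP-D3(BJ)/def2-SVP in the gas phase. The first single point brings a reaction energy of -23.8 kcal/mol in electronic energy between the separate, relaxed molecules of the two sides at B3LYP/def2-SVP//B3LYP-D3(BJ)/def2-SVP in the gas phase. Next comes a reaction energy of -41.5 kcal/mol in electronic energy between the separate, relaxed molecules of the two sides at ωB97X-D/def2-SVP//B3LYP-D3(BJ)/def2-SVP in the gas phase. The last entry is a reaction energy of -37.7 kcal/mol in electronic energy between the separate, relaxed molecules of the two sides at ωB97X-D/6-311+G(d,p)//B3LYP-D3(BJ)/def2-SVP in the gas phase.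

What remains are the differences in the barrier, taken in the same order of levels. What does the dispersion term contribute at the geometries' own level? At B3LYP-D3(BJ)/def2-SVP, in electronic energy, the D3(BJ) dispersion term lowers the barrier, counted from the separated molecules, by 11.9 kcal/mol. How far do the remaining two levels lie from the geometries' own level? Going from B3LYP-D3(BJ)/def2-SVP to ωB97X-D/def2-SVP//B3LYP-D3(BJ)/def2-SVP, in electronic energy in the gas phase, raises the barrier, counted from the separated molecules, by 4.7 kcal/mol. For the last of them, going from B3LYP-D3(BJ)/def2-SVP to ωB97X-D/6-311+G(d,p)//B3LYP-D3(BJ)/def2-SVP, in electronic energy in the gas phase, raises the barrier, counted from the separated molecules, by 6.4 kcal/mol.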